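`C[C:2](Cl)=[C:7]=O.CC(Cl)=[C:5]=[O:9]`

Bonds to make and change: C2-C5 forms and C7-O9 forms, while C2-C7 drops to a single bond and C5-O9 drops to a single bond, all in the same step. Written out with its labels, the reaction is `C[C:2](Cl)=[C:7]=O.CC(Cl)=[C:5]=[O:9]>>C/C(Cl)=[C:5]1/[C@@:2](C)(Cl)[C:7](=O)[O:9]1`.

Both partners are the same molecule, `CC(Cl)=C=O`, a ketene with one methyl group and one chlorine on its terminal carbon. Only the labels tell the two copies apart. One copy, `C[C:2](Cl)=[C:7]=O`, reacts across its carbon-carbon double bond. Here C2 is the terminal carbon, holding the methyl group and the chlorine, and C7 is the central ketene carbon, with an unlabelled oxygen on it. The other copy, `CC(Cl)=[C:5]=[O:9]`, reacts across its carbon-oxygen double bond. Here C5 is the central ketene carbon and O9 is its oxygen. Its terminal carbon has no label; that carbon holds the second methyl group and the second chlorine and stands right next to C5.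

The product `C/C(Cl)=C1\OC(=O)[C@]1(C)Cl` contains a four-membered ring made of three carbons and one oxygen. In the labelled form, `C/C(Cl)=[C:5]1/[C@@:2](C)(Cl)[C:7](=O)[O:9]1`, the ring runs C5, C2, C7, O9 and back to C5. C2 is now a saturated ring carbon, bonded to C5 and C7, and it keeps its methyl group and its chlorine. C7 is a ring carbonyl carbon: the unlabelled oxygen stays on it as the carbonyl oxygen, and O9 joins it as the ring oxygen, giving a cyclic ester. C5 stands between C2 and O9, and outside the ring it is double-bonded to the unlabelled carbon, which keeps the second methyl group and the second chlorine. One copy's substituents therefore end up on a ring carbon, the other's on an alkene carbon outside the ring. The product is drawn with one defined configuration at C2 and one defined geometry at the outer double bond.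

37 reactions that we have computed ourselves make up a card of this reaction's class: each, as drawn, a [2+2] cycloaddition of two ketenes to a 4-alkylidene beta-lactone (the diketene type), each with a path that joins its two ends; all of them pair two disubstituted ketenes. Energies are electronic energies at ωB97M-V/def2-TZVP//B3LYP-D3(BJ)/def2-SVP in the gas phase; a barrier counts from the separated molecules. The card's median barrier is 16.9 kcal/mol, and eight of ten of its barriers lie between 12.7 kcal/mol and 23.3 kcal/mol. As an estimate for a member left out, the median of the others has a mean absolute error of 3.6 kcal/mol; for 38% of the members it lies within two kcal/mol. The card's estimate for this reaction, made without it, comes to 17.0 kcal/mol. Calculated, the barrier is 16.6 kcal/mol. This barrier lies inside the span in which eight of ten of the card's barriers lie. The estimate came out 0.4 kcal/mol too high, a miss smaller than the card's mean error of 3.6 kcal/mol. At the saddle point, for C2-C5 eight of ten of the card's reactions have 1.76 Å to 2.11 Å, the card estimates 1.99 Å, and the calculation gives 1.95 Å; for C7-O9 eight of ten of the card's reactions have 2.18 Å to 2.48 Å, the card estimates 2.35 Å, and the calculation gives 2.37 Å. As judged by how far its bonds have changed, the saddle point is early.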